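In `[H]/[N:5]=[CH:7]\CC.O=[CH:1][NH2:9]>>CC[CH2:7][NH2:5].O=[C:1]=[NH:9]` the bonds to be made are C7-H1 and N5-H9, and those to be broken are C1-H1 and N9-H9. The class of this step gathers steps that start from two molecules, drawn from a public data set and recomputed alike, in each of which, as here, a carbon-hydrogen bond forms, a hydrogen-nitrogen bond forms, a carbon-hydrogen bond breaks, a hydrogen-nitrogen bond breaks, a carbon-nitrogen single bond becomes a double bond and a carbon-nitrogen double bond becomes a single bond. The class takes in which changing bonds share an atom and leaves out all else in a structure; in size the members go up to 9 non-hydrogen atoms. The imine is propanimine: N5 carries a hydrogen beside its double bond to C7, and C7 carries a hydrogen and an ethyl group. The other is formamide, whose carbon C1 bears a doubly bonded oxygen, the hydrogen H1 and the nitrogen N9; N9 bears H9 and another hydrogen. H1 passes from the carbon of formamide to the carbon of the imine, and H9 passes from the nitrogen of formamide to the nitrogen of the imine. Formamide gives up both of these hydrogens and the imine receives both, and no heavy atom crosses between the two molecules. At the saddle point the reacting atoms form a ring of six atoms, running C1, H1, C7, N5, H9, N9 and back to C1. C7-N5 drops to a single bond and N9-C1 rises to a double bond. The products are propylamine, in which C7 now bears the former H1 and N5 now bears the former H9, and isocyanic acid, in which C1 has double bonds to oxygen and to N9, and N9 keeps a hydrogen. Gas phase, electronic energies, barriers from the separated molecules; the geometries come from B3LYP-D3(BJ)/def2-SVP. This step's barrier reads 32.6 kcal/mol at B3LYP/def2-SVP and 28.3 kcal/mol at B3LYP-D3(BJ)/def2-SVP, a move by -4.3 kcal/mol. Of its class 33 steps are computed alike: for them that move has a median of -5.6 kcal/mol, and eight of ten lie between -6.7 kcal/mol and -4.8 kcal/mol: this step lies over the upper end of that span. To estimate the barrier at B3LYP-D3(BJ)/def2-SVP of a next step computed alike, take its barrier at B3LYP/def2-SVP, add the median of the class and keep 1.1 kcal/mol as allowance; eight of ten or more of the counted steps lay inside. With nothing added this step's barriers at B3LYP/def2-SVP and at B3LYP-D3(BJ)/def2-SVP lie 4.3 kcal/mol apart; once the median is added the distance is 1.3 kcal/mol (the sum: 27.0 kcal/mol): outside the allowance. This step is one of the 33 steps counted.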